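Two bonds have to break in `COC(=O)[C:6]1=[C:1](c2cccc(F)c2)[CH2:4][C:7](=O)[O:8][CH2:9]1>>COC(=O)[C:6]([C:1](c1cccc(F)c1)=[CH2:4])=[CH2:9].O=[C:7]=[O:8]`, C4-C7 and C9-O8, and between atoms that start out apart, none has to be made.

The step drawn here, read from left to right, is a retro-hetero-Diels-Alder loss of carbon dioxide from a 3,6-dihydro-2-pyranone to a diene.

What does the reactant hold at the atoms in question? Its six-membered ring runs through C6, C1, C4, C7, O8 and C9, and it is a cyclic ester: C7 is the carbonyl carbon, with O8 as the ring oxygen. C4 is a methylene carbon between C1 and C7. C9 is a second methylene carbon, between O8 and C6. C1 and C6 are the two alkene carbons of the ring; C1 bears a meta-fluorophenyl group, and C6 bears a methyl ester group.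

What leaves the ring? C7 departs with O8 and its carbonyl oxygen as the small linear molecule `O=[C:7]=[O:8]`. O8-C7 rises to a double bond.

What remains of the ring? The other four ring atoms form the open chain of `[CH2:9]=[C:6]([C:1](=[CH2:4])c1cccc(F)c1)C(=O)OC`, in the order C4, C1, C6, C9. C4-C1 rises to a double bond, and so does C6-C9, while C1-C6 drops to a single bond. C4 and C9 are now the two methylene ends of the chain, each bearing two hydrogens, and C1 and C6 are its inner carbons.

Each barrier stands above the reactant at its lowest located minimum; the barriers told here are electronic energies, all at B3LYP-D3(BJ)/def2-SVP; nothing was optimised in a solvent model: the gas-phase geometries are kept, and the energy in such a model is computed on them as they are.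

This step's barrier stands at 38.8 kcal/mol in the gas phase and at 38.6 kcal/mol in a conductor-like polarizable continuum model of toluene; that makes a shift of -0.2 kcal/mol.

In the class as counted, 493 steps, eight of ten shifts lie from -2.2 kcal/mol to -0.4 kcal/mol, around a median of -1.2 kcal/mol; this step is one of the counted; it lies above that span.

With a further step of the class in view, the barrier in the conductor-like model of toluene is estimated as the one in the gas phase less 1.2 kcal/mol; that estimate has a margin of 1.0 kcal/mol (so far does the span reach from its median); the margin speaks of the shift alone and leaves open whether the continuum model is right; at 1.0 kcal/mol the margin is over half of the median's 1.2 kcal/mol: the rule says which way the barrier shifts rather than how far.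

For the step at hand, 38.8 kcal/mol less 1.2 kcal/mol gives 37.6 kcal/mol, beside 38.6 kcal/mol computed in the conductor-like model of toluene, a distance of 1.0 kcal/mol, inside the margin; the barrier in the gas phase, left as it is, lies 0.2 kcal/mol from the value computed in the conductor-like model of toluene: nearer than the rule's estimate; a step past the span's end nearer the median may still be inside the margin, which goes by the longer side.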